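What does this step make and break, atom by atom? On the left, `F[C:5]F` is difluorocarbene: C5 carries two fluorine atoms and has only these two bonds, with no formal charge. Its partner `O=C[C:9](Br)=[CH2:2]` is an aldehyde whose alkene carbon C9 carries a bromine atom and the formyl group, while the other alkene carbon, C2, is a methylene end. On the right stands `O=C[C@@:9]1(Br)[C:5](F)(F)[CH2:2]1`, one molecule made from both. As drawn, from left to right, this step is an addition of a singlet carbene to an alkene (cyclopropanation).

Two bonds form, C5-C2 and C5-C9, both to the carbene carbon. C2-C9 drops to a single bond, and no atom leaves either partner. The product holds a three-membered ring of carbon atoms. C5 now has four bonds, and C9 has four different neighbours: bromine, the formyl carbon, C2 and C5. The drawing gives this centre one configuration.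

Both levels are run on one set of geometries, from B3LYP-D3(BJ)/def2-SVP; the comparison is of electronic energies in the gas phase; by reaction energy is meant the difference between the separate, relaxed molecules of the two sides. At B3LYP-D3(BJ)/def2-SVP this step's reaction energy is -51.2 kcal/mol; at B3LYP-D3(BJ)/def2-TZVP it is -42.2 kcal/mol: a shift of +9.0 kcal/mol. Within the class, over 153 counted steps, the shift has a median of +9.4 kcal/mol, eight of ten from +8.7 kcal/mol to +10.1 kcal/mol; this step is among those counted and lies inside that span. On a further step of the class, the reaction energy at B3LYP-D3(BJ)/def2-TZVP is estimated as the one at B3LYP-D3(BJ)/def2-SVP plus 9.4 kcal/mol, usually to within 0.7 kcal/mol, as far as that span reaches from the median; what the margin covers is the shift's spread among the counted steps, not the error of either level. Applied to this step, the rule turns -51.2 kcal/mol into -41.8 kcal/mol (plus 9.4 kcal/mol); the calculation at B3LYP-D3(BJ)/def2-TZVP has -42.2 kcal/mol; the two values lie 0.4 kcal/mol apart, inside the margin; taken over unchanged, the value at B3LYP-D3(BJ)/def2-SVP would lie 9.0 kcal/mol from the one at B3LYP-D3(BJ)/def2-TZVP.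

How often such an estimate holds was counted on some computed cases of the class; for further cases it may hold less often.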